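`C[C:8](=O)[CH:3](C)[NH:5][NH:7]C`

Which bonds have to be made and broken among C8, H7, C3, N5 and N7 in `C[C:8](=O)[CH:3](C)[NH:5][NH:7]C>>C/[N:7]=[NH+:5]/[CH-:3]C.C[CH:8]=O`? In this step, as in every member of its class, a carbon-hydrogen bond forms, a carbon-carbon bond breaks, a hydrogen-nitrogen bond breaks and a nitrogen-nitrogen single bond becomes a double bond; the members are steps that start from one molecule, all from a public data set and recomputed here. For the class it counts which bonds change and which of them share an atom, nothing else in the molecule; no member has more than 10 non-hydrogen atoms.

What does the single reactant look like? The reactant, `C[NH:7][NH:5][CH:3](C)[C:8](C)=O`, is an open chain that holds a hydrazine unit and a ketone. N7 carries a methyl group and H7. N5 carries one hydrogen and is joined to C3. C3 carries a methyl group and one hydrogen and is joined to C8, the carbonyl carbon, which bears a methyl group and its oxygen. The drawing has no ring and no formal charge.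

Where does the chain come apart? C3-C8 breaks, which separates the acetyl group from the rest of the chain. The hydrogen that C8 receives is H7, the one drawn on N7: N7-H7 breaks and C8-H7 forms.

What do these atoms make up at the saddle point? C3, N5, N7, H7 and C8 form a ring of five atoms there.

What stands at the end? There are two molecules. `C[CH:8]=O` is acetaldehyde, with the former H7 on its carbonyl carbon C8. In `C[CH-:3]/[NH+:5]=[N:7]/C`, N5-N7 is the new double bond, N5 bears a formal positive charge and C3 a formal negative charge.

The two barriers are taken from the minimum at the reactant end of the path; one level serves throughout, B3LYP-D3(BJ)/def2-SVP, for geometries and harmonic frequencies too; free energies are for an ideal gas at 1 atm, 298.15 K; in this class one molecule passes through the saddle point. A free energy of activation holds more than the electronic barrier: the changes in zero-point energy and thermal enthalpy, and the entropy change times minus the temperature. The electronic barrier of this step, 55.6 kcal/mol, becomes 50.7 kcal/mol in free energy: the correction amounts to -4.9 kcal/mol. The entropy term alone comes to -0.3 kcal/mol: a single molecule keeps its translation and nearly all its rotation on the way to the saddle point.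

Counted over 51 of the class's steps, the correction has a median of -5.5 kcal/mol; the middle four fifths reach from -6.5 kcal/mol to -4.6 kcal/mol; the step told here lies inside that range. Taking 5.5 kcal/mol off the electronic barrier of each of these steps gave the one in free energy to within 1.0 kcal/mol in at least four cases in five: the margin to keep. Applied here the rule yields 50.1 kcal/mol, the calculation 50.7 kcal/mol; that leaves 0.6 kcal/mol, which is inside the margin. With the geometries unchanged, a better level, ωB97M-V/def2-TZVP, gives this step an electronic barrier of 64.9 kcal/mol.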